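In `C[C:5]#[N+:1][O-:6]` a methyl group sits on C5, which is triply bonded to the positively charged N1, and N1 carries the negatively charged O6. In `CN(C)/[CH:4]=[CH:2]/C#N` the dimethylamino group stands on C4 and the cyano group on C2, the two groups lying on opposite sides of the double bond between these carbons. The product `CN(C)[C@H:4]1[C:5](C)=[N:1][O:6][C@@H:2]1C#N` is a ring of five atoms as drawn, in which C4 is joined to C5 and C2 to O6. Two bonds are therefore needed: C5-C4 forms and O6-C2 forms. Within the same step C5-N1 drops to a double bond and C4-C2 drops to a single bond, while the methyl, dimethylamino and cyano groups keep their places on C5, C4 and C2. At the saddle point the reacting atoms form a ring of five atoms.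

The saddle point and the minima on both sides were optimised at B3LYP-D3(BJ)/def2-SVP in the gas phase; every other level enters as a single point on those structures. What remains open is a matter of numbers. How high is the barrier at the level of the geometries? What does each of the other levels give for it, and for the reaction energy? By how much does each differ from the geometry's own level? For all the energies one convention applies: barriers are counted from the separated molecules; unless something else is named they are given in electronic energy, in the gas phase, at B3LYP-D3(BJ)/def2-SVP.

For the approach of the two molecules, with the saddle point and the minima on both sides kept as optimised at B3LYP-D3(BJ)/def2-SVP, the barrier in electronic energy above the separated molecules in the gas phase comes to 18.0 kcal/mol at B3LYP-D3(BJ)/def2-SVP, 25.7 kcal/mol at B3LYP/def2-SVP, 21.1 kcal/mol at M06-2X/6-31G(d), 26.1 kcal/mol at M06-2X/def2-TZVP, 18.0 kcal/mol at PBE0-D3(BJ)/def2-SVP and 21.7 kcal/mol at ωB97X-D/def2-SVP.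

The reaction energies are taken in the order of the level names. The level of the geometries yields a -24.6 kcal/mol reaction energy in electronic energy between the separate, relaxed molecules of the two sides at B3LYP-D3(BJ)/def2-SVP in the gas phase. Next stands a -16.9 kcal/mol reaction energy in electronic energy between the separate, relaxed molecules of the two sides at B3LYP/def2-SVP//B3LYP-D3(BJ)/def2-SVP in the gas phase. Then comes a -36.5 kcal/mol reaction energy in electronic energy between the separate, relaxed molecules of the two sides at M06-2X/6-31G(d)//B3LYP-D3(BJ)/def2-SVP in the gas phase. The ring closure is further assigned a -28.9 kcal/mol reaction energy in electronic energy between the separate, relaxed molecules of the two sides at M06-2X/def2-TZVP//B3LYP-D3(BJ)/def2-SVP in the gas phase. A fifth evaluation supplies a -30.1 kcal/mol reaction energy in electronic energy between the separate, relaxed molecules of the two sides at PBE0-D3(BJ)/def2-SVP//B3LYP-D3(BJ)/def2-SVP in the gas phase. The series ends with a -31.1 kcal/mol reaction energy in electronic energy between the separate, relaxed molecules of the two sides at ωB97X-D/def2-SVP//B3LYP-D3(BJ)/def2-SVP in the gas phase.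

The shifts of the barrier keep that order. Set against B3LYP-D3(BJ)/def2-SVP, B3LYP/def2-SVP//B3LYP-D3(BJ)/def2-SVP raises the barrier, counted from the separated molecules, by 7.8 kcal/mol, both in electronic energy in the gas phase. Set against B3LYP-D3(BJ)/def2-SVP, M06-2X/6-31G(d)//B3LYP-D3(BJ)/def2-SVP raises the barrier, counted from the separated molecules, by 3.2 kcal/mol, both in electronic energy in the gas phase. Set against B3LYP-D3(BJ)/def2-SVP, M06-2X/def2-TZVP//B3LYP-D3(BJ)/def2-SVP raises the barrier, counted from the separated molecules, by 8.1 kcal/mol, both in electronic energy in the gas phase. Set against B3LYP-D3(BJ)/def2-SVP, PBE0-D3(BJ)/def2-SVP//B3LYP-D3(BJ)/def2-SVP moves the barrier, counted from the separated molecules, by 0.0 kcal/mol, which counts as about the same, both in electronic energy in the gas phase. Set against B3LYP-D3(BJ)/def2-SVP, ωB97X-D/def2-SVP//B3LYP-D3(BJ)/def2-SVP raises the barrier, counted from the separated molecules, by 3.8 kcal/mol, both in electronic energy in the gas phase.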